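`C=C/[CH:6]=[CH:4]\[CH:7]=[CH:5]/[CH2:9]c1ccc(F)cc1>>C=C[CH2:6]/[CH:4]=[CH:7]\[CH:5]=[CH:9]\c1ccc(F)cc1`

`C=C/[CH:6]=[CH:4]\[CH:7]=[CH:5]/[CH2:9]C(OC)OC>>C=C[CH2:6]/[CH:4]=[CH:7]\[CH:5]=[CH:9]\C(OC)OC`

One class holds both reactions shown: taken from left to right as drawn, either one is a [1,5]-sigmatropic hydrogen shift.

One group separates the two reactions: the substituent on C9, a 4-fluorophenyl group in the 4-fluorophenyl member and a dimethoxymethyl group in the dimethoxymethyl member. The 4-fluorophenyl group is a phenyl ring joined to C9 through one ring carbon, with fluorine on the ring carbon opposite; the dimethoxymethyl group joins C9 through one carbon that bears two methoxy groups and a hydrogen. On the left-hand side of each reaction stands an open chain with a vinyl group on C6, double bonds between C6 and C4 and between C7 and C5, and a methylene carbon C9 that bears H9 and the group. On the right-hand side, C6 is the methylene carbon, bearing H9 between the vinyl group and C4, and C9 is an alkene carbon. In both members, H9-C6 forms and H9-C9 breaks. C7-C4 rises to a double bond and C9-C5 rises to a double bond; C4-C6 drops to a single bond and C5-C7 drops to a single bond. The changed group sits on C9 on both sides, directly on an atom whose bonds change.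

Either member's reaction energy is a difference between the reactant and the product, each at its lowest located minimum: right-hand side less left-hand side; reaction energies are ranked with their signs, the more negative being the lower, and not ranked at 1.0 kcal/mol or less apart; the same structures, those optimised in the gas phase, are used in both media; the four reaction energies are electronic energies, computed at B3LYP-D3(BJ)/def2-SVP.

The 4-fluorophenyl member has a reaction energy of 0.8 kcal/mol in the gas phase, the dimethoxymethyl member one of 5.7 kcal/mol; the two differ by 4.9 kcal/mol, with the 4-fluorophenyl member the lower.

Taken in a conductor-like polarizable continuum model of toluene, the reaction energy is 0.8 kcal/mol in the 4-fluorophenyl member's case and 5.9 kcal/mol in the dimethoxymethyl member's: the 4-fluorophenyl member is lower in reaction energy by 5.1 kcal/mol.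

The difference, the dimethoxymethyl member's reaction energy less the 4-fluorophenyl member's, is what a formal exchange would cost or give: the dimethoxymethyl member's reaction forwards together with the 4-fluorophenyl member's backwards.

As the medium changes, the 4-fluorophenyl member's reaction energy shifts by 0.0 kcal/mol, the dimethoxymethyl member's by +0.2 kcal/mol; the difference between the two changes by 0.2 kcal/mol, from +4.9 kcal/mol to +5.1 kcal/mol.

From 105 reactions of this class 146 pairs were formed and counted: signs aside, the median is 0.2 kcal/mol for a reaction energy's shift and 0.2 kcal/mol for a difference's change, and 0.4 kcal/mol bounds the change in eight pairs out of ten; for the 81 pairs that can be ranked in the gas phase, the ranking in the conductor-like model of toluene is the same in 71, reversed in none and too close to call in 10; this pair is part of that count.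

On a further pair from this class, take the difference as it stands in the gas phase and use that value in the conductor-like model of toluene: eight pairs out of ten stay within 0.4 kcal/mol; in 71 of the 81 ranked pairs the lower member stays the same; here the difference is no steadier than a single reaction energy, whose median shift is 0.2 kcal/mol against 0.2 kcal/mol; whether the continuum model is right in itself, these counts do not say.

Held against that rule, this pair's difference changes by 0.2 kcal/mol, within the rule's 0.4 kcal/mol; the 4-fluorophenyl member stays the lower member, in the gas phase and in the conductor-like model of toluene.

How often such an estimate holds was counted on some computed cases of the class; for further cases it may hold less often.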